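`Cl[C:7]#[N+:6][O-:5].COC(=O)[C:8]#[C:1]C(C)(C)C`

Two bonds have to be made, C7-C8 and O5-C1, and none has to be broken, as the drawing shows: `Cl[C:7]#[N+:6][O-:5].COC(=O)[C:8]#[C:1]C(C)(C)C>>COC(=O)[c:8]1[c:7](Cl)[n:6][o:5][c:1]1C(C)(C)C`. As drawn, from left to right, this step is a 1,3-dipolar cycloaddition of a nitrile oxide to an alkyne. The nitrile oxide `[O-:5][N+:6]#[C:7]Cl` is a short chain: a chlorine on C7, C7 triple-bonded to N6, and N6 joined to O5. N6 carries a formal positive charge and O5 a formal negative one. The alkyne `COC(=O)[C:8]#[C:1]C(C)(C)C` has C8 triple-bonded to C1, and neither of these carbons carries a hydrogen. C8 bears the methyl ester group, attached through its carbonyl carbon, and C1 bears a tert-butyl group. C7, the carbon with the chlorine, is the end that meets the ester-bearing C8, while O5 is the end that meets C1, the carbon with the tert-butyl group. The product `COC(=O)[c:8]1[c:7](Cl)[n:6][o:5][c:1]1C(C)(C)C` is a neutral ring of five atoms, with no formal charges left. C7-N6 and C8-C1, each triple in the reactants, are now bonds of that ring, and O5 is bonded to both N6 and C1. Geometries from B3LYP-D3(BJ)/def2-SVP; on them electronic energies in the gas phase, barriers from the separated molecules. The barrier of this step: 11.6 kcal/mol at M06-2X/def2-TZVP; 8.3 kcal/mol at ωB97M-V/def2-TZVP; the move, -3.3 kcal/mol. Its class, 138 steps computed alike, has a median of -3.0 kcal/mol for that change, with eight of ten from -3.8 kcal/mol to -1.6 kcal/mol: this step lies inside that span. The rule to carry over to a next step of this class computed alike: barrier at M06-2X/def2-TZVP plus the class's median gives the barrier at ωB97M-V/def2-TZVP, within 1.4 kcal/mol for eight of ten or more of the steps counted. With nothing added this step's barrier at M06-2X/def2-TZVP lies 3.3 kcal/mol from the one at ωB97M-V/def2-TZVP; the class's median brings it to 8.6 kcal/mol, which is 0.3 kcal/mol off: within the allowance. This step is one of the 138 steps counted.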